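Two small molecules stand on the left of this step, and each carries its groups right at the reacting atoms: `CC(=O)[C:2](C)=[N+:9]=[N-:6].N#C[C:7]#[C:4]C#N>>CC(=O)[C@:2]1(C)[N:9]=[N:6][C:4](C#N)=[C:7]1C#N`. As drawn, from left to right, this step is a 1,3-dipolar cycloaddition of a diazo compound to an alkyne.

In the diazo compound, the carbon C2 bears two groups, a methyl group and an acetyl group, and the ketone carbon of the acetyl group is bonded straight to C2. C2 carries no hydrogen. From C2 runs a chain of two nitrogens: C2 is double-bonded to N9, which bears the formal plus charge, and N9 is double-bonded to the end nitrogen N6, which bears the formal minus charge. The alkyne partner is built around a triple bond between C7 and C4, with one cyano group on C7 and one on C4. It has no hydrogen anywhere, and its two ends carry the same group as drawn, so the labels are the one thing that tells C7 from C4.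

The new connections run between the ends of the two partners. C2, the carbon end of the diazo unit, meets C7, and a new bond C2-C7 forms. N6, the nitrogen end, meets C4, and a new bond N6-C4 forms. Nothing is split off: the product has all the atoms of both molecules. C2-N9 drops to a single bond, and C7-C4 drops to a double bond. N9 and N6 are drawn with a double bond on both sides of the arrow, and the drawn product has no formal charges on these two nitrogens. At the saddle point the reacting atoms C2, N9, N6, C4 and C7 form a ring of five atoms.

The product is a five-membered ring of three carbons and two nitrogens, with a nitrogen-nitrogen double bond and a carbon-carbon double bond in it. The former diazo carbon is now a ring carbon with four single bonds, to its methyl group, its acetyl group, N9 and C7, and it is drawn as a stereocentre. Each former alkyne carbon keeps its cyano group.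

Counted from the separated molecules; in this class two molecules meet at the saddle point; all at B3LYP-D3(BJ)/def2-SVP, geometries and harmonic frequencies too, as ideal gases at 298.15 K and 1 atm each. A Gibbs free energy of activation adds to the electronic barrier the changes in zero-point energy, thermal enthalpy and, times minus the temperature, entropy. 10.0 kcal/mol in electronic energy, 22.4 kcal/mol in free energy: a correction of +12.4 kcal/mol. The entropy term alone comes to +12.4 kcal/mol: at the saddle point two molecules move as one unit, and free motion has turned into vibration. In the 227 reactions counted for this class the median correction is +12.8 kcal/mol, four in five from +11.6 kcal/mol to +14.4 kcal/mol; here it lies inside that range. For a further reaction of the class: its electronic barrier plus 12.8 kcal/mol, margin 1.6 kcal/mol: enough in at least four of five counted reactions. 10.0 kcal/mol plus 12.8 kcal/mol makes 22.8 kcal/mol; computed: 22.4 kcal/mol; the gap, 0.4 kcal/mol, lies inside the margin.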